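Look first at the starting material, `CC(C)(C)O[C:2]1=[C:4](Cl)[CH2:6][N:9]=[N:8][CH2:3]1`: a ring of six atoms, four carbons and two nitrogens. A tert-butoxy group sits on C2 and a chlorine atom sits on C4, and these two carbons share the ring's double bond. What stands next to them? On each side you find a methylene carbon: C3 is bonded to C2, and C6 is bonded to C4. C3 carries N8, C6 carries N9, and the two nitrogens are joined by a double bond. You can see, then, that both substituents sit one atom away from the carbons that hold the nitrogens.

Now the step as drawn: `CC(C)(C)O[C:2]1=[C:4](Cl)[CH2:6][N:9]=[N:8][CH2:3]1>>CC(C)(C)O[C:2]([C:4](Cl)=[CH2:6])=[CH2:3].[N:9]#[N:8]`. As drawn, from left to right, this step is a retro-Diels-Alder loss of dinitrogen from a 3,6-dihydropyridazine to a diene. On the right of the arrow you find the diene, `[CH2:6]=[C:4](Cl)[C:2](=[CH2:3])OC(C)(C)C`, and dinitrogen, `N#N`. The tert-butoxy group stays on C2 and the chlorine stays on C4.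

Which bonds have to change? C3-N8 and C6-N9 break. N8-N9 rises to a triple bond. C2-C3 and C6-C4 each rise to a double bond, and C4-C2 drops to a single bond. C3 and C6 end as the two methylene ends of the diene.

What can you reason out from these structures alone? Here is how the forecaster reasoned. The forecaster reasoned that the very stable triple bond of dinitrogen and the conjugated diene should make the loss strongly downhill, so the transition state should lie early. The forecaster judged that the built-in azo unit and this driving force should ease the barrier. The forecaster argued that the tert-butoxy group on C2 should act as a donor and stabilise the developing C2-C3 double bond. The chlorine on C4 was thought to do less for the developing C4-C6 double bond. C3-N8 was therefore expected to lengthen ahead of C6-N9. The forecaster pictured a single stage, with one transition state and no intermediate.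

Now follow the calculation along the path, from the reactant end toward the product end. Energies are given in electronic energy at B3LYP-D3(BJ)/def2-SVP in the gas phase, unless something else is named, and a barrier is counted from the minimum at the reactant end of the path. Bond orders are Wiberg bond orders in the IAO basis and charges are IAO charges.

The stretch to watch is the one in which the bonds change. Where on it does the transition state lie? The transition state lies at 30% of the stretch of the path in which the bonds change. Keep your eye on the two carbon-nitrogen bonds, the pair that must break. What do they look like at that point? At 30% of the stretch of the path in which the bonds change the electronic energy at B3LYP-D3(BJ)/def2-SVP in the gas phase is 10.7 kcal/mol above the minimum at the reactant end of the path, with C6-N9 at 1.82 Å (bond order 0.59), C3-N8 at 1.85 Å (0.58).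

How high is this saddle point? In the calculation the step has a barrier of 10.7 kcal/mol in electronic energy above the minimum at the reactant end of the path at B3LYP-D3(BJ)/def2-SVP in the gas phase. Beside it stands a barrier of 13.2 kcal/mol in electronic energy above the minimum at the reactant end of the path at ωB97M-V/def2-TZVP//B3LYP-D3(BJ)/def2-SVP in the gas phase. Turning to the barrier, the blind forecast of 24.0 kcal/mol for the barrier in electronic energy above the minimum at the reactant end of the path at B3LYP-D3(BJ)/def2-SVP in the gas phase lies 13.3 kcal/mol over the calculated value. And the place of the saddle point along the path? The blind forecast that the transition state would be early holds: judged by how far the bond changes have come, the transition state is early.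

Now compare the two breaking bonds with each other. Do they go one after the other, or as a pair? C3-N8 and C6-N9 are about equally far along at the transition state. A second look comes from the progress of each bond along the stretch. C3-N8 reaches half of its change at 36% of the stretch of the path in which the bonds change, and C6-N9 reaches half of its change at 37% of that stretch. On the sequence, the blind forecast that C3-N8 would change before C6-N9 along the path does not hold: along the path C3-N8 and C6-N9 change together. What of the path as a whole? The forecast that the path would run in one stage holds: the path runs in one stage.

Past the saddle point, what is left of C3-N8 and C6-N9? At 96% of the stretch of the path in which the bonds change the electronic energy at B3LYP-D3(BJ)/def2-SVP in the gas phase is 19.8 kcal/mol below the minimum at the reactant end of the path, with C6-N9 at 2.51 Å (bond order 0.05), C3-N8 at 2.49 Å (0.06). The point at 96% of that stretch is not the path's end: its energy stands 12.1 kcal/mol above the minimum at the product end of the path. The calculation gives a -31.9 kcal/mol reaction energy in electronic energy between the minima at the two ends of the path at B3LYP-D3(BJ)/def2-SVP in the gas phase. On the same geometries the more reliable ωB97M-V/def2-TZVP gives this step a reaction energy of -36.9 kcal/mol.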